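The structure to be read is `Cn1cc(S(=O)(=[O:2])[CH2:6][C:3]([NH:5][c:1]2c(Cl)cc(Cl)c[cH:4]2)=[O:7])c2ccccc21`. Start at the far end of the drawing, on the benzene ring of the indole, and pass to its nitrogen, which carries a methyl group. From that nitrogen the ring runs through one carbon bearing hydrogen to the carbon that holds the sulfonyl sulfur. The sulfur carries two oxygens, O2 among them, and its last bond goes to the methylene carbon C6. C6 is bonded to the carbonyl carbon C3, which carries O7, and C3 is bonded to N5. N5 carries H5 and the ring carbon C1 of a benzene ring with chlorine at the ortho and para positions; C4 is the other ortho carbon.

No bond forms or breaks: this is a rotation about the carbon-nitrogen bond of an N-aryl amide. The moving part is C3-N5: O7 and C6 sit on its carbon end, C1 and H5 on its nitrogen end, and the sulfonyl group hangs from C6, beside the amide. The drawing leaves several questions open. Which group starts beside O7, and which ends there? What happens to C3-N5 on the way, and to the shape at N5? Does H5 stay in reach of O2? Does the chlorinated ring keep its place? How much energy does the passage cost?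

Behind both energies and geometries stands the neural network potential OrbMol v2. C1 and H5 trade places: C1 is on the side of O7 in the first minimum, H5 in the second minimum. Two torsions follow the turn. The torsion O7-C3-N5-H5 reads 110° at the saddle, against about 175° in the first minimum and about 10° in the second minimum. At the transition state the dihedral angle O7-C3-N5-C1 comes to -120°; it is about 10° in the first minimum and about 180° in the second minimum. At the saddle point both groups on N5 lean away from O7, one on each face of the carbonyl plane. The bonds at the carbonyl carbon come next. C3-N5 is 1.36 Å in the first minimum, 1.44 Å at the transition state and 1.37 Å in the second minimum. C3-O7 passes from 1.21 Å through 1.20 Å at the saddle point to 1.21 Å. C3-C6 is 1.52 Å in the first minimum, 1.52 Å at the transition state and 1.51 Å in the second minimum. The three bonds at N5 give the shape there. In the first minimum the total of the bond angles around N5 is 358°, at the saddle point about 340°, in the second minimum 359°. OrbMol v2 was trained to match ωB97M-V with def2-TZVPD. Attention now passes to the sulfonyl group. H5···O2 reads 2.3 Å at the saddle, against 2.3 Å in the first minimum and 3.9 Å in the second minimum. The last look goes to the chlorinated ring. The group joined through N5-C1 turns as well. The twist about N5-C1 (zero when flat) goes from about 5° in the first minimum to about 35° in the transition state and to about 60° in the second minimum.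

The energies remain. Barriers count from the starting minimum, as gas-phase electronic energy. The passage from the first minimum meets a barrier of 19.9 kcal/mol. One starting conformer stands behind the barrier. Counted from the start, the final form is 7.6 kcal/mol higher. From the final form the molecule faces a return barrier of 12.3 kcal/mol. Only one of the two paths over the top was calculated.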